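Let us start at the board with what is drawn: `CO/[CH:9]=[CH:1]/[CH:8]=[CH2:2].CO/[CH:4]=[CH:7]/[N+](=O)[O-]>>CO[C@H:9]1[CH:1]=[CH:8][CH2:2][C@H:7]([N+](=O)[O-])[C@H:4]1OC`. A methoxy group sits on C9, at one end of the chain C9, C1, C8, C2, and C2 is a bare methylene end. In the partner, C4 carries a methoxy group and its neighbour C7 carries the nitro group. As drawn, from left to right, this step is a Diels-Alder reaction. We see C2-C7 and C9-C4 form as new bonds, C8-C1 rises to a double bond, and C2-C8, C1-C9 and C7-C4 drop to a single bond. The ring that closes has six atoms: C9, C1, C8, C2, C7 and C4. The saddle point we follow is the exo one.

How high should this climb be? The forecaster reasoned that the nitro group would pull density out of the alkene and that the methoxy group on C4 would push some of it back. It reasoned that the methoxy group on C9 would concentrate nucleophilic character at C2. The forecaster argued that C2 would do best by bonding to C4. It judged the pairing drawn here to be the less complementary one, with weaker charge-transfer help at the saddle point. It expected a barrier above that of a simple nitroalkene cycloaddition. The forecaster expected a strong release of energy from swapping two pi bonds for two sigma bonds. It expected lost conjugation on both partners to temper that release.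

Before we write an energy on the board, one convention: unless something else is named, barriers are counted from the separated molecules and given in electronic energy, in the gas phase, at ωB97M-V/def2-TZVP//B3LYP-D3(BJ)/def2-SVP. For the climb to our saddle point, the calculation gives a barrier of 21.1 kcal/mol at ωB97M-V/def2-TZVP//B3LYP-D3(BJ)/def2-SVP in the gas phase, in electronic energy, above the separated molecules. On the barrier, the blind forecast of 22.0 kcal/mol for the barrier in electronic energy above the separated molecules at ωB97M-V/def2-TZVP//B3LYP-D3(BJ)/def2-SVP in the gas phase turned out 0.9 kcal/mol too high, which counts as a hit.

Now we move the zero. The same saddle point has a barrier of 22.9 kcal/mol at ωB97M-V/def2-TZVP//B3LYP-D3(BJ)/def2-SVP in the gas phase, in electronic energy, above the complex of the two partners. And how far apart do the two zeros lie? Counted from the complex of the two partners the barrier in electronic energy at B3LYP-D3(BJ)/def2-SVP in the gas phase is 4.2 kcal/mol higher than counted from the separated molecules. The depth of the complex is no sharp number here: in a double-zeta basis close partners borrow each other's basis functions, and that lowers both the complex and the transition state by a few kcal/mol against the separated molecules.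

Next we change the method. With the saddle point and the minima on both sides kept as optimised at B3LYP-D3(BJ)/def2-SVP, the barrier in electronic energy above the separated molecules in the gas phase comes to 14.8 kcal/mol at B3LYP-D3(BJ)/def2-SVP, 25.6 kcal/mol at B3LYP/6-31G(d), 20.5 kcal/mol at M06-2X/def2-TZVP, 16.9 kcal/mol at PBE0-D3(BJ)/def2-TZVP and 21.1 kcal/mol at ωB97M-V/def2-TZVP. Read as shifts, in electronic energy in the gas phase, the change from B3LYP-D3(BJ)/def2-SVP to B3LYP/6-31G(d)//B3LYP-D3(BJ)/def2-SVP raises the barrier, counted from the separated molecules, by 10.8 kcal/mol. Next in the row, in electronic energy in the gas phase, the change from B3LYP-D3(BJ)/def2-SVP to M06-2X/def2-TZVP//B3LYP-D3(BJ)/def2-SVP raises the barrier, counted from the separated molecules, by 5.7 kcal/mol. Then, in electronic energy in the gas phase, the change from B3LYP-D3(BJ)/def2-SVP to PBE0-D3(BJ)/def2-TZVP//B3LYP-D3(BJ)/def2-SVP raises the barrier, counted from the separated molecules, by 2.1 kcal/mol. Last come the continuum models, two media with two models each. At B3LYP-D3(BJ)/def2-SVP, in electronic energy, a conductor-like polarizable continuum model of toluene in place of the gas phase raises the barrier, counted from the separated molecules, by 1.6 kcal/mol, and at B3LYP-D3(BJ)/def2-SVP, in electronic energy, the SMD (solvation model based on density) continuum model of toluene in place of the gas phase raises the barrier, counted from the separated molecules, by 1.6 kcal/mol. At B3LYP-D3(BJ)/def2-SVP, in electronic energy, a conductor-like polarizable continuum model of acetonitrile in place of the gas phase raises the barrier, counted from the separated molecules, by 2.9 kcal/mol, and at B3LYP-D3(BJ)/def2-SVP, in electronic energy, the SMD (solvation model based on density) continuum model of acetonitrile in place of the gas phase raises the barrier, counted from the separated molecules, by 2.6 kcal/mol.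

Where does the step lead? Our path ends on a -31.9 kcal/mol reaction energy at ωB97M-V/def2-TZVP//B3LYP-D3(BJ)/def2-SVP in the gas phase, in electronic energy, between the minima at the two ends of the path. We also note a -25.8 kcal/mol reaction energy at B3LYP-D3(BJ)/def2-SVP in the gas phase, in electronic energy, between the minima at the two ends of the path. We then write down a -39.4 kcal/mol reaction energy at ωB97M-V/def2-TZVP//B3LYP-D3(BJ)/def2-SVP in the gas phase, in electronic energy, between the separate, relaxed molecules of the two sides. The blind forecast of -31.0 kcal/mol for the reaction energy in electronic energy between the separate, relaxed molecules of the two sides at ωB97M-V/def2-TZVP//B3LYP-D3(BJ)/def2-SVP in the gas phase turned out 8.4 kcal/mol too high.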